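`CC(C)(C)OC[CH:9]=[O+:7][BH-:8](C)C`

Exam question: follow this step from its reactant end to its product end, and state where the transition state lies and how high the barrier is.

Answer. On the left, boron B8 carries two methyl groups, the hydrogen H8 and the oxygen O7, and it bears a formal negative charge. O7 bears a formal positive charge and is drawn with a double bond to C9. C9 carries a hydrogen of its own and a methylene group, and that methylene group leads through an ether oxygen to a tert-butyl group. The two formal charges sit on neighbouring atoms, B8 and O7.

The step as drawn is `CC(C)(C)OC[CH:9]=[O+:7][BH-:8](C)C>>CC(C)(C)OC[CH2:9][O:7][B:8](C)C`.

Setting the two sides against each other, H8 passes from B8 to C9: H8-C9 forms and B8-H8 breaks. C9-O7 drops to a single bond. B8-O7 is drawn single on the left and on the right. On the right the formal charges are gone, B8 keeps its two methyl groups, and O7 joins B8 to C9. The methylene group, the ether oxygen and the tert-butyl group are drawn alike on the two sides.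

The step drawn here, read from left to right, is a hydride shift from boron to carbon in the Lewis adduct of a borane and a carbonyl compound.

The answer now moves along the path, starting from the reactant end. For the energies, the level is B3LYP-D3(BJ)/def2-SVP in the gas phase and the energies are given in electronic energy, unless something else is named; a barrier is counted from the minimum at the reactant end of the path. For the bonds, the charges are IAO charges and the bond orders are of Wiberg's kind, in the IAO basis.

Where does the transition state lie?

The transition state comes at 16% of the stretch of the path in which the bonds change. The atoms to watch there are H8, B8 and C9: at 16% of the stretch of the path in which the bonds change the electronic energy at B3LYP-D3(BJ)/def2-SVP in the gas phase is 11.4 kcal/mol above the minimum at the reactant end of the path, with H8-C9 at 1.93 Å (bond order 0.09), B8-H8 at 1.25 Å (0.81).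

How far have the two drawn bonds changed at the transition state?

The two forming and breaking bonds have made 12% of their change in bond order at the transition state, on average: by that measure (under 40% early, over 60% late) it is early; where it lies on the way, in per cent of the stretch, is another measure.

How high is the barrier?

The calculation finds a barrier in electronic energy above the minimum at the reactant end of the path at B3LYP-D3(BJ)/def2-SVP in the gas phase that comes to 11.4 kcal/mol. Beside it stands a barrier in electronic energy above the minimum at the reactant end of the path at ωB97M-V/def2-TZVP//B3LYP-D3(BJ)/def2-SVP in the gas phase that comes to 11.0 kcal/mol.

Along the path the bonds change in one stage. Then take H8-C9 and B8-H8 once more, with H8 still between B8 and C9: at 51% of the stretch of the path in which the bonds change the electronic energy at B3LYP-D3(BJ)/def2-SVP in the gas phase is 0.7 kcal/mol below the minimum at the reactant end of the path, with H8-C9 at 1.35 Å (bond order 0.48), B8-H8 at 1.40 Å (0.39).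

The point at 51% of that stretch is not the path's end: its energy stands 45.5 kcal/mol above the minimum at the product end of the path. The calculation gives a -46.2 kcal/mol reaction energy in electronic energy between the minima at the two ends of the path at B3LYP-D3(BJ)/def2-SVP in the gas phase.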